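`C/[N+:8]([O-:2])=[CH:7]/C1CC1.C[C:3]#[CH:6]`

The bonds change within a ring of five atoms at the saddle point: O2, N8 and C7 of one molecule, C6 and C3 of the other. The first molecule is `C/[N+:8]([O-:2])=[CH:7]/C1CC1`. In it N8 carries a formal positive charge, a methyl group and the negatively charged O2, and it is drawn with a double bond to C7, the carbon that bears the cyclopropyl group. The second molecule is `C[C:3]#[CH:6]`, in which the triple bond joins C3, the carbon with the methyl group, to C6, the carbon with the hydrogen. The product is `C[N:8]1[O:2][C:3](C)=[CH:6][C@H:7]1C1CC1`. Reading the two sides against each other gives the list of changes. C7-C6 forms and O2-C3 forms, two new bonds in the same step. C7-N8 drops to a single bond, and the formal charges on N8 and O2 are gone in the product. C6-C3 is drawn triple on the left and double on the right, so the methyl group on C3 ends up next to the ring oxygen. C7 becomes a stereocentre with four different neighbours.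

The structures tell which bonds change, and they leave the energies open. How high does the saddle point lie above the two molecules? How much energy is set free when the ring has closed? How does each answer depend on the level at which the energy is evaluated? One convention comes before any energy: the level is B3LYP-D3(BJ)/def2-SVP in the gas phase and the energies are given in electronic energy, unless something else is named; a barrier is counted from the separated molecules. The saddle point and the minima on both sides were optimised at that level, and every other level named below is an energy evaluation on those same structures.

The geometry's own level gives a barrier of 9.5 kcal/mol in electronic energy above the separated molecules at B3LYP-D3(BJ)/def2-SVP in the gas phase. The closing of the ring comes with a reaction energy of -49.8 kcal/mol in electronic energy between the separate, relaxed molecules of the two sides at B3LYP-D3(BJ)/def2-SVP in the gas phase.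

The next level in the series yields a barrier of 10.8 kcal/mol in electronic energy above the separated molecules at M06-2X/6-31G(d)//B3LYP-D3(BJ)/def2-SVP in the gas phase. Against the starting point, in electronic energy in the gas phase, the change from B3LYP-D3(BJ)/def2-SVP to M06-2X/6-31G(d)//B3LYP-D3(BJ)/def2-SVP raises the barrier, counted from the separated molecules, by 1.3 kcal/mol. Its value for the whole step is a reaction energy of -56.3 kcal/mol in electronic energy between the separate, relaxed molecules of the two sides at M06-2X/6-31G(d)//B3LYP-D3(BJ)/def2-SVP in the gas phase.

A third level then provides a barrier of 8.2 kcal/mol in electronic energy above the separated molecules at PBE0-D3(BJ)/def2-SVP//B3LYP-D3(BJ)/def2-SVP in the gas phase. Here in electronic energy in the gas phase, the change from B3LYP-D3(BJ)/def2-SVP to PBE0-D3(BJ)/def2-SVP//B3LYP-D3(BJ)/def2-SVP lowers the barrier, counted from the separated molecules, by 1.3 kcal/mol. For the two sides of the equation it returns a reaction energy of -57.2 kcal/mol in electronic energy between the separate, relaxed molecules of the two sides at PBE0-D3(BJ)/def2-SVP//B3LYP-D3(BJ)/def2-SVP in the gas phase.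

With the other basis set of the series the result is a barrier of 12.4 kcal/mol in electronic energy above the separated molecules at PBE0-D3(BJ)/def2-TZVP//B3LYP-D3(BJ)/def2-SVP in the gas phase. In this case in electronic energy in the gas phase, the change from B3LYP-D3(BJ)/def2-SVP to PBE0-D3(BJ)/def2-TZVP//B3LYP-D3(BJ)/def2-SVP raises the barrier, counted from the separated molecules, by 2.9 kcal/mol. The accompanying value is a reaction energy of -50.7 kcal/mol in electronic energy between the separate, relaxed molecules of the two sides at PBE0-D3(BJ)/def2-TZVP//B3LYP-D3(BJ)/def2-SVP in the gas phase.

The remaining level has a barrier of 13.9 kcal/mol in electronic energy above the separated molecules at ωB97M-V/def2-TZVP//B3LYP-D3(BJ)/def2-SVP in the gas phase. For it, in electronic energy in the gas phase, the change from B3LYP-D3(BJ)/def2-SVP to ωB97M-V/def2-TZVP//B3LYP-D3(BJ)/def2-SVP raises the barrier, counted from the separated molecules, by 4.4 kcal/mol. The ring closure is found with a reaction energy of -50.8 kcal/mol in electronic energy between the separate, relaxed molecules of the two sides at ωB97M-V/def2-TZVP//B3LYP-D3(BJ)/def2-SVP in the gas phase.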